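Take the reaction as drawn and look at what sits on and next to the reacting atoms: `C[C:11]1=[CH:4][CH2:6][C:10](C(=O)C(F)(F)F)=[CH:9][CH2:5]1>>C[c:11]1[cH:4][cH:6][c:10](C(=O)C(F)(F)F)[cH:9][cH:5]1.[H][H]`. The step drawn here, read from left to right, is a loss of dihydrogen from a cyclohexa-1,4-diene to an arene.

What do you see at the reacting atoms? C6 and C5 are the two methylene carbons of the six-membered ring, and two ring atoms separate them along either path round it. C6 has C4 and C10 as neighbours, and C10 carries the trifluoroacetyl group, a ketone carbonyl bearing a trifluoromethyl group. C5 has C9 and C11 as neighbours, and C11 carries a methyl group. C4 and C9 each bear one hydrogen. Which bonds change? H6-C6 breaks and C5-H5 breaks, and the new bond H6-H5 forms. What happens in the ring? C6-C4 and C6-C10 gain double-bond character, and C11-C5 and C5-C9 gain it as well. C4-C11 and C9-C10, the drawn double bonds of the diene, become ring bonds of the arene.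

The level is B3LYP-D3(BJ)/def2-SVP throughout, and the kind of energy is electronic; the zero of every barrier is the reactant at its lowest located minimum; every structure stays as optimised in the gas phase; a solvent model changes the energy alone. For this step the calculation gives a barrier of 46.3 kcal/mol in a conductor-like polarizable continuum model of acetonitrile and of 46.6 kcal/mol in the SMD (solvation model based on density) continuum model of acetonitrile, and the shift is +0.3 kcal/mol. In the class as counted, 117 steps, the shift of the barrier has +0.3 kcal/mol as its median and +0.2 kcal/mol to +0.3 kcal/mol as the span of eight in ten; this step, itself counted, lies at the upper edge of that span. Turning to a further step of this class, the barrier in the conductor-like model of acetonitrile plus 0.3 kcal/mol serves as the estimate of the one in the SMD model of acetonitrile, in most cases within 0.1 kcal/mol, the span's greatest distance from the median; that margin is on the change of model alone. Put to this step, the rule gives 46.3 kcal/mol plus 0.3 kcal/mol, or 46.6 kcal/mol: to the tenth the barrier computed in the SMD model of acetonitrile; without the 0.3 kcal/mol of the rule the gap is 0.3 kcal/mol.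

How often such an estimate holds was counted on some computed cases of the class; for further cases it may hold less often.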